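On seeing `[CH2:5]=[CH:7]/[CH:1]=[CH:3]\[C:9](=[CH2:8])Oc1ccccc1` and the ring `[CH:1]1=[CH:7][CH2:5][CH2:8][C:9](Oc2ccccc2)=[CH:3]1`, the forecaster thought at once of a ring closure of a triene chain by six electrons. The drawn structures say this much: C5 and C8 are the two methylene ends of the chain, C9 bears the phenoxy group, and the new bond C5-C8 forms and closes a six-membered ring.

What would have to be known to name a barrier? The forecaster reasoned that closures of this kind run in a single pericyclic act. It reasoned that the chain ends carry no substituent of their own, so the oxygen on C9 should be the main electronic influence. The forecaster argued that an oxygen lone pair would be well placed next to a carbon that gains double-bond character toward C3, and it expected the barrier to lie somewhat below that of the unsubstituted chain.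

What would have to be known for the geometry? The forecaster pictured an open saddle point with the chain ends still apart. It thought that the oxygen would polarise the ends and should allow a somewhat tighter approach than in the unsubstituted chain. The forecaster judged that the double bonds would be only partly shifted at that point, so it guessed a central transition state.

Now the calculation. Is the stationary point a true saddle point at all? The optimised structure has a single imaginary frequency of 529i cm-1. How wide is the gap between the chain ends there? The geometry shows C5-C8 measuring 2.27 Å at the transition state, against C5-C8 measuring 1.53 Å at the product end of the path. On that distance, the blind forecast of 2.15 Å for C5-C8 at the transition state came out 0.12 Å too short, which counts as a hit.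

A length alone does not tell how much bond is present, and a convention is needed here: by bond order is meant the Wiberg bond order in the IAO basis, by charge the IAO charge, at B3LYP-D3(BJ)/def2-SVP. Across the gap the analysis finds a C5-C8 bond order of 0.43 at the transition state. Around the chain stand a C5-C7 bond order of 1.47, a C7-C1 bond order of 1.43 and a C1-C3 bond order of 1.44. The two bonds at the carbon with the phenoxy group show a C3-C9 bond order of 1.36 and a C9-C8 bond order of 1.42. Do these changes come in separate phases? In the computed path, along the path the bonds change in one stage. How much of its way has the new bond covered? C5-C8 stands at 41% of its change in bond order at the transition state. The blind forecast that the transition state would be central holds: the saddle point is central.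

There remains the question of height, which needs a statement of what is counted: unless something else is named, an energy here is an electronic energy at ωB97M-V/def2-TZVP on geometries from B3LYP-D3(BJ)/def2-SVP in the gas phase, and a barrier is counted from the reactant at its lowest located minimum. Where does the ring end up relative to the open chain? The closure comes with a reaction energy of -21.7 kcal/mol in electronic energy between the separate, relaxed molecules of the two sides at ωB97M-V/def2-TZVP//B3LYP-D3(BJ)/def2-SVP in the gas phase. And the climb to the saddle point? The calculation gives a barrier in electronic energy above the reactant at its lowest located minimum at ωB97M-V/def2-TZVP//B3LYP-D3(BJ)/def2-SVP in the gas phase that comes to 29.3 kcal/mol. Set against this figure, the blind forecast of 27.0 kcal/mol for the barrier in electronic energy above the reactant at its lowest located minimum at ωB97M-V/def2-TZVP//B3LYP-D3(BJ)/def2-SVP in the gas phase came out 2.3 kcal/mol too low.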